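In `C[CH:8]=[O:6].C[CH:9]1CC=[C:1]1[CH3:7]>>C[CH:8]([OH:6])[CH:9](C)CC=[C:1]=[CH2:7]`, the aldehyde carbon C8 of acetaldehyde carries a methyl group and a hydrogen, and O6 is doubly bonded to it. The partner is a dimethylcyclobutene, a four-membered ring: C9 is a saturated ring carbon with a methyl group and a hydrogen, and its neighbour C1 is an alkene carbon bearing the methyl carbon C7, which holds H7. A class here gathers steps in which the same bonds change; in this step a carbon-carbon bond forms, a hydrogen-oxygen bond forms, a carbon-carbon bond breaks, a carbon-hydrogen bond breaks, a carbon-carbon single bond becomes a double bond and a carbon-oxygen double bond becomes a single bond; its fellow members are steps that start from two molecules, from a public data set, recomputed here. Of a structure only the changing bonds, and which of them have an atom in common, decide on membership; 10 non-hydrogen atoms is the largest member's size. Between the two molecules, C8-C9 forms, joining the aldehyde carbon to the ring carbon. O6 takes H7 from C7: O6-H7 forms and C7-H7 breaks. Within the ring, C9-C1 breaks, and this opens the four-membered ring. C7-C1 rises to a double bond, and C8-O6 drops to a single bond. At the saddle point, C8, O6, H7, C7, C1 and C9 form a ring of six atoms. The product is an open chain with two new features: C8 now bears a hydroxyl group, and C1 is the central carbon of a terminal allene, doubly bonded to the methylene end C7 and to the former ring alkene carbon. Electronic energies in the gas phase, barriers from the separated molecules; both levels on geometries from B3LYP-D3(BJ)/def2-SVP. From M06-2X/def2-TZVP to ωB97M-V/def2-TZVP this step's barrier goes from 85.0 kcal/mol to 86.5 kcal/mol: by +1.5 kcal/mol. That move has a median of +1.4 kcal/mol in its class (48 steps computed alike) and runs from +0.3 kcal/mol to +2.6 kcal/mol in eight of ten: this step lies inside that span. What carries over to a next step computed alike is the barrier at M06-2X/def2-TZVP plus the class's median, with an allowance of 1.2 kcal/mol, as an estimate of the barrier at ωB97M-V/def2-TZVP: of the steps counted, eight of ten or more bear that out. With nothing added this step's barrier at M06-2X/def2-TZVP lies 1.5 kcal/mol from the one at ωB97M-V/def2-TZVP; the class's median brings it to 86.4 kcal/mol, which is 0.1 kcal/mol off: within the allowance. This step is one of the 48 steps counted.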